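`N#CC/[CH:6]=[S+:1]/[O-:3].C[C:2]#[C:7]Br>>C[C:2]1=[C:7](Br)[O:3][S:1][C@H:6]1CC#N`

`CC(C)/[CH:6]=[S+:1]/[O-:3].C[C:2]#[C:7]Br>>CC(C)[C@@H:6]1[S:1][O:3][C:7](Br)=[C:2]1C`

The pair shown is made of two reactions of a single class: from left to right as drawn, a 1,3-dipolar cycloaddition of a sulfine (a thiocarbonyl oxide) to an alkyne each time.

One group separates the two structures: where the cyanomethyl member has a cyanomethyl group, the isopropyl member has an isopropyl group. On the left-hand side of each reaction stand two molecules. One is the sulfine, with a double bond C6-S1, a positive formal charge on S1 and a negative formal charge on the attached O3. The other is the alkyne, with a triple bond C2-C7, a methyl group on C2 and a bromine atom on C7. On the right-hand side of each reaction stands a single molecule, a five-membered ring of C6, S1, O3, C7 and C2. It has two bonds that the left-hand side has not: C6-C2 and O3-C7. No bond is gone between any pair of these atoms. C6-S1 drops to a single bond, C2-C7 is a double bond on the right-hand side, and the formal charges on S1 and O3 are gone. The changed group stands on C6 on both sides, an atom whose bonds change: C6 carries it beside S1 on the left-hand side, and between S1 and C2 in the ring.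

What is compared throughout is the electronic reaction energy at B3LYP-D3(BJ)/def2-SVP; structures are not part of the comparison: reactants and products are the gas-phase ones in both media; lower means further towards the negative; at 1.0 kcal/mol or less apart, two reaction energies are too close to call; for both members the reaction energy is taken between the separate, relaxed molecules of the two sides, right-hand side less left-hand side.

In the gas phase the reaction energy of the cyanomethyl member is -69.3 kcal/mol and that of the isopropyl member -67.7 kcal/mol; the cyanomethyl member's reaction energy is the lower of the two, by 1.6 kcal/mol.

In a conductor-like polarizable continuum model of toluene, -66.7 kcal/mol is computed as the reaction energy of the cyanomethyl member, -65.2 kcal/mol as that of the isopropyl member: the cyanomethyl member is lower in reaction energy by 1.5 kcal/mol.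

The difference, the isopropyl member's reaction energy less the cyanomethyl member's, is what a formal exchange would cost or give: the isopropyl member's reaction forwards together with the cyanomethyl member's backwards.

The step from the gas phase to the conductor-like model of toluene changes the reaction energy of the cyanomethyl member by +2.6 kcal/mol and that of the isopropyl member by +2.5 kcal/mol; the difference between the two changes by 0.1 kcal/mol, from +1.6 kcal/mol to +1.5 kcal/mol.

For 566 pairs from 461 reactions of the class, a reaction energy shifts by 2.5 kcal/mol in the median, a difference by 0.3 kcal/mol (sizes only); eight in ten differences change by 0.5 kcal/mol at most; a lower member is named in the gas phase in 435 pairs; in the conductor-like model of toluene that member stays lower in 422, gives way in none, and the call is too close in 13; that count includes this pair.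

For a pair of the class that was not counted, the difference in the gas phase serves as the estimate in the conductor-like model of toluene, to within 0.5 kcal/mol eight times out of ten; in 422 of the 435 ranked pairs the lower member stays the same; for a single reaction energy the median shift is 2.5 kcal/mol, two times the difference's 0.3 kcal/mol or more; the 0.5 kcal/mol reflects how the differences scatter, not how accurate the continuum model is.

For this pair the rule is off by 0.1 kcal/mol, a miss within the 0.5 kcal/mol that covers eight pairs in ten; and the cyanomethyl member keeps the lower reaction energy from the gas phase to the conductor-like model of toluene.

How often such an estimate holds was counted on some computed cases of the class; for further cases it may hold less often.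

The def2-SVP basis is too small for the bonds of oxidised sulfur. On the same geometries the more reliable ωB97M-V/def2-TZVP gives gas-phase reaction energies of -57.8 kcal/mol for the cyanomethyl member and -55.9 kcal/mol for the isopropyl member.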